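Before anything was computed, a forecaster had the structures of the two molecules and the list of bonds that change, with no energy, distance or charge among them. What can such a reader establish from that alone?

The reaction as drawn is `C1CC1[C:7]([CH:5]=[CH2:9])=[CH2:3].CO/[CH:1]=[CH:2]/C#N>>CO[C@@H:1]1[CH2:3][C:7](C2CC2)=[CH:5][CH2:9][C@H:2]1C#N`. The step drawn here, read from left to right, is a Diels-Alder reaction. Partner A is `[CH2:9]=[CH:5][C:7](=[CH2:3])C1CC1`, which bears C3, C5, C7 and C9, and partner B is `CO/[CH:1]=[CH:2]/C#N`, which bears C1 and C2. Reading the product, C9 is now bonded to C2 and C3 to C1, so a six-membered ring closes. The methoxy group stands on C1, the cyano group on C2 and the cyclopropyl group on C7. In the new ring the double bond lies between C5 and C7. What cannot be read off? The lengths of the forming bonds at the transition state, the height of the barrier, and the position of that transition state on the path.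

The forecaster reasoned that the methoxy group on C1 and the cyano group on C2 would make partner B push-pull, and mistakenly concluded that polarization should be partly cancelled, when in fact the two groups polarize its double bond in the same direction. Its reactivity toward a simple diene should be moderate. The forecaster reasoned that the cyclopropyl group would raise electron density mostly at the neighbouring C3. The forecaster judged C1 to be the most electron-deficient site of partner B, and it reasoned that the methoxy group would enlarge the acceptor lobe there. The forecaster expected C3-C1 to be the shorter of the two forming bonds at the transition state, and it expected C9-C2 to be the longer one. The barrier should be lower than for an unactivated diene and alkene. Dispersion among the cyclopropyl, methoxy and cyano groups was expected to help. A strongly exothermic step with forming bonds still long should have an early transition state.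

Is there a saddle point to speak of, and is it one event? The optimised structure has a single imaginary frequency of 545i cm-1, and along the path the bonds change in one stage. Its reacting atoms form a ring of six atoms, and the transition state is the endo form.

How long is each forming bond at that point? The structure has C9-C2 measuring 2.31 Å at the transition state. The forecast of 2.40 Å for C9-C2 is 0.09 Å longer than the calculated value and counts as a hit. The partner distance is C3-C1 measuring 2.11 Å. The forecast of 2.20 Å for C3-C1 is 0.09 Å longer than the calculated value and counts as a hit. The finished product has C9-C2 measuring 1.55 Å at the product end of the path and C3-C1 measuring 1.54 Å. And how do the two bonds share the motion across the saddle point? C9-C2 makes up 44% of the stretching of the two forming bonds in the imaginary mode, and C3-C1 makes up 56% of the stretching of the two forming bonds in the imaginary mode.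

Distances alone leave open how much bonding is present. By bond order is meant the Wiberg bond order in the IAO basis, by charge the IAO charge. The saddle point carries a C9-C2 bond order of 0.33 at the transition state and a C3-C1 bond order of 0.44. The chain of partner A shows a C9-C5 bond order of 1.51, a C7-C3 bond order of 1.41 and a C5-C7 bond order of 1.35, and partner B shows a C2-C1 bond order of 1.32. Where does that place the structure on the path? C9-C2 has made 34% of its change in bond order, and C3-C1 has made 45% of its change in bond order. Over both bonds, on average the two forming bonds stand at 40% of their change in bond order. The blind forecast that the transition state would be early holds: the transition state is early.

Has charge moved between the molecules by then? Partner A has given up 0.09 e of charge at the transition state, and partner B has taken up 0.09 e of charge at the transition state.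

Energies remain to be settled. For these, energies are given in electronic energy at B3LYP-D3(BJ)/def2-SVP in the gas phase and a barrier is counted from the separated molecules, unless something else is named. Between the frontier orbitals, the gap from the HOMO of partner B to the LUMO of partner A, 6.3 eV, is larger than the gap from the HOMO of partner A to the LUMO of partner B, 5.3 eV. The balance of the whole step is a reaction energy that comes to -39.2 kcal/mol in electronic energy between the separate, relaxed molecules of the two sides at B3LYP-D3(BJ)/def2-SVP in the gas phase. The one number still missing is the height of the pass, and the path crosses a barrier that comes to 18.5 kcal/mol in electronic energy above the separated molecules at B3LYP-D3(BJ)/def2-SVP in the gas phase. The blind forecast of 16.0 kcal/mol for the barrier in electronic energy above the separated molecules at B3LYP-D3(BJ)/def2-SVP in the gas phase lies 2.5 kcal/mol under the calculated value.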